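Both ends of this step are the same molecule with the same bonds, and one drawing serves for start and finish: `c1cc[cH:1][c:12](-[c:5]2[c:9]([O:2][CH3:3])[cH:4]cc[c:6]2[O:11]C)[c:7]1[N:8]1[CH2:10]CNCC1`. A benzene ring with methoxy groups is joined through C5-C12 to another benzene ring, and that ring holds a piperazine ring through N8. Every bond of the drawing stays in place throughout, and only the arrangement in space alters. Coordinates and energies come from OrbMol v2 (a neural network potential). The moving part is the single bond C5-C12, which links the aromatic rings and serves as the axis. The motion is a turn about the bond linking two aromatic rings, through the plane. Next to the axis, C7 bears a nitrogen substituent, C1 bears a hydrogen, C9 bears a methoxy group and C6 bears a methoxy group. Among the labels, O2 and O11 are the methoxy oxygens, H1 sits on the second benzene ring, and H10 belongs to a methylene of the piperazine ring beside N8. The far nitrogen of that ring carries a hydrogen and lies away from the axis.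

The drawing leaves several matters open. Which flanking atoms meet as the rings pass? How far does the twist about the axis go at the passage? Does the axis bond itself respond? Which contact becomes tightest? Which neighbouring bonds join the turn? What energy does the passage cost, and where does the step end?

The geometry comes first. At the top of the barrier C9 faces C1 and C6 faces C7. At the top of the barrier the twist about C5-C12 comes to 15°; it is about 70° in the starting form and about 60° in the final form. At the top of the barrier the torsion C9-C5-C12-C7 comes to 164°. C5-C12 passes from 1.49 Å in the starting form to 1.52 Å at the top of the barrier and to 1.49 Å in the final form. The contacts follow. At the top of the barrier, where C9 meets C1, O2···H1 is down to 2.06 Å. Where C6 passes C7, the nearest approach is O11···H10 at 2.49 Å. The potential was fitted to ωB97M-V/def2-TZVPD. O2-C9 turns as well on the way, and C7-N8 turns as well on the way.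

The energies complete the account. Barriers start from the starting minimum, as gas-phase electronic energy. The path crosses a barrier of 31.5 kcal/mol. One starting conformer stands behind the barrier. The step ends 2.5 kcal/mol above its start, and the profile has a barrier of 29.0 kcal/mol for the way back. A turn in the opposite sense is equivalent in the drawing, as one ring is symmetric about the axis, and was not computed.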